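`C[N-:7][N+:1]#[C:5]C(F)(F)F.CN(C)[C:6]#[N:2]`

Five atoms make up the ring in which the bonds of this step change: N7, N1 and C5 from one reactant, N2 and C6 from the other. The reaction as drawn is `C[N-:7][N+:1]#[C:5]C(F)(F)F.CN(C)[C:6]#[N:2]>>CN(C)[c:6]1[n:7](C)[n:1][c:5](C(F)(F)F)[n:2]1`. The step drawn here, read from left to right, is a 1,3-dipolar cycloaddition of a nitrile imine to a nitrile. In `C[N-:7][N+:1]#[C:5]C(F)(F)F` a chain of three ring atoms runs from N7, which bears a methyl group and the formal negative charge, through N1, which bears the formal positive charge, to C5, which bears the trifluoromethyl group and is joined to N1 by a triple bond. In `CN(C)[C:6]#[N:2]` the remaining two ring atoms are those of the cyano group: C6 bears the dimethylamino group and is joined to N2 by a triple bond. Two bonds form, C5-N2 and N7-C6, and each joins an end of the chain to an atom of the cyano group. In the drawn product `CN(C)[c:6]1[n:2][c:5](C(F)(F)F)[n:1][n:7]1C` the ring runs N7, N1, C5, N2, C6 and back to N7, with all three substituents still on their atoms.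

The drawing alone leaves two matters open: the place of the transition state on the path and the order in which the two new bonds change. For the numbers that answer them, unless something else is named, an energy here is an electronic energy at B3LYP-D3(BJ)/def2-SVP in the gas phase, and a barrier is counted from the complex of the two partners. Likewise, by bond order is meant the Wiberg bond order in the IAO basis.

Where does the transition state lie? The transition state comes at 14% of the stretch of the path in which the bonds change. At this saddle point, the pairs to look at are C5 with N2 and N7 with C6: at 14% of the stretch of the path in which the bonds change the electronic energy at B3LYP-D3(BJ)/def2-SVP in the gas phase is 8.9 kcal/mol above the complex of the two partners, with C5-N2 at 1.93 Å (bond order 0.36), N7-C6 at 2.93 Å (0.06). How high is the barrier of the step? The calculation assigns it an 8.9 kcal/mol barrier in electronic energy above the complex of the two partners at B3LYP-D3(BJ)/def2-SVP in the gas phase. The same saddle point carries an 11.2 kcal/mol barrier in electronic energy above the complex of the two partners at ωB97M-V/def2-TZVP//B3LYP-D3(BJ)/def2-SVP in the gas phase. How far have the forming bonds come at this point? The two forming bonds have made 16% of their change in bond order at the transition state, on average: by that measure (under 40% early, over 60% late) it is early; where it lies on the way, in per cent of the stretch, is another measure.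

Do C5-N2 and N7-C6 change together or one after the other? Along the path N7-C6 lags behind C5-N2. In detail, C5-N2 reaches half of its change at 22% of the stretch of the path in which the bonds change, and N7-C6 reaches half of its change at 77% of that stretch. The path runs in two stages through a single transition state, with no minimum between them.

Then the atoms to look at are N7 and C6, with C5 and N2 beside them: at 99% of the stretch of the path in which the bonds change the electronic energy at B3LYP-D3(BJ)/def2-SVP in the gas phase is 60.8 kcal/mol below the complex of the two partners, with C5-N2 at 1.35 Å (bond order 1.27), N7-C6 at 1.51 Å (1.11). The point at 99% of that stretch is not the path's end: its energy stands 22.2 kcal/mol above the minimum at the product end of the path. The step as a whole has a reaction energy in electronic energy between the minima at the two ends of the path at B3LYP-D3(BJ)/def2-SVP in the gas phase that comes to -83.0 kcal/mol.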